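Bonds to make in `CCC(=O)[C:5](=[O:3])[CH:4]=[C:2]=[O:6].C[CH:9]=[O:10]>>CCC(=O)[C:5]1=[CH:4][C:2](=[O:6])[O:10][C@H:9](C)[O:3]1`: O3-C9 and C2-O10, two new ones. None has to break: every connection drawn on the left is still there on the right.

As drawn, from left to right, this step is a [4+2] cycloaddition of an alpha-oxoketene with a carbonyl compound to a 1,3-dioxin-4-one.

Start on the left. `CCC(=O)[C:5](=[O:3])[CH:4]=[C:2]=[O:6]` is the ketene. C2 is the ketene carbon, double-bonded to O6 and to C4, and it carries no other group. C4 bears one hydrogen and is joined to C5. C5 is a ketone carbon, double-bonded to O3, and its third substituent is a propanoyl group, a second carbonyl that ends in an ethyl group. Read in a row, O3, C5, C4 and C2 make the four-atom unit, with oxygen at one end and carbon at the other. Its two end atoms, O3 and C2, are the ones that take up new bonds.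

The other molecule, `C[CH:9]=[O:10]`, is acetaldehyde. C9 bears a methyl group and a hydrogen and is double-bonded to O10, and that pair is the two-atom unit.

Now connect them. O3 goes to C9 and O10 goes to C2, so the aldehyde carbon ends up on the former ketone oxygen and the aldehyde oxygen on the ketene carbon. Walking the new ring in `CCC(=O)[C:5]1=[CH:4][C:2](=[O:6])[O:10][C@H:9](C)[O:3]1`: C5, C4, C2, O10, C9, O3 and back to C5, six atoms.

Bookkeeping for the drawn structures. C9-O10 drops to a single bond. O3-C5 drops to a single bond. C4-C2 drops to a single bond. C5-C4 rises to a double bond, the one carbon-carbon double bond of the ring. C2 keeps O6 as its carbonyl oxygen in the drawing, and with O10 on the same carbon that makes an ester linkage.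

Substituents in the product: C9 stands between O3 and O10, still with its methyl group and hydrogen, and is drawn as a stereocentre of one configuration. The propanoyl group stays on C5, bonded to the ring beside O3 and C4. C4 keeps its hydrogen.

Questions to carry on: how far have O3-C9 and C2-O10 come at the saddle point, and where does that stand among steps of the same class?

At B3LYP-D3(BJ)/def2-SVP in the gas phase: electronic energies, counted from the complex of the two partners; a bond's progress is the share made of its change in Wiberg bond order between the path's two ends. 5.5 kcal/mol is the barrier, -22.4 kcal/mol the reaction energy. At the saddle point O3-C9 measures 2.20 Å (bond order 0.16) and C2-O10 measures 1.98 Å (bond order 0.27). The 179 steps of its class, computed alike, have a median of 23% for how far the two forming bonds have come at the saddle point, and eight of ten lie between 17% and 31%; here it is 22% on the mean: this step lies inside that span. Of these steps the half with a reaction energy of -23.6 kcal/mol or under has its saddle points at a median of 21%, the other half at 26%: in this class the bonds have come less far at the saddle points of the more downhill steps; this step is of the less downhill half. Beside two other classes computed alike, from the most downhill on, each with its median reaction energy and the median of how far the bonds have come at its saddle points: 207 steps of the kind an addition of a singlet carbene to an alkyne (a cyclopropene forms): -55.8 kcal/mol, 27%; this step's own class, 179 steps: -23.6 kcal/mol, 23%; 79 steps of the kind a 1,3-dipolar cycloaddition of nitrous oxide to an alkene: +0.9 kcal/mol, 42%. A next step of this step's class has 8 points to allow for around the class's median: eight of ten or more of its steps keep within that; less far the more downhill that next step is. At the more reliable ωB97M-V/def2-TZVP the median reaction energy for the 1,3-dipolar cycloaddition of nitrous oxide to an alkene would be about -5 kcal/mol in place of +0.9 kcal/mol, so over half of the steps counted for it are downhill, not uphill.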